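The question is how high the barrier of the step `COc1ccccc1[C:5]1=[C:2](C#N)[C@H:6]2O[C@@H:9]1[CH:4]=[CH:3]2>>COc1ccccc1[C:5]#[C:2]C#N.o1[cH:6][cH:3][cH:4][cH:9]1` is, and on what the quoted number depends.

In the reactant, C5 bears the methoxyphenyl ring and C2 bears the cyano group, and these two carbons are joined by a double bond. C6 and C9 are the bridgehead carbons: the oxygen bridge joins them, C6 is bonded to C2, and C9 is bonded to C5. The third bridge runs from C6 through C3 and C4 to C9, with a double bond at C3-C4. C6-C2 and C9-C5 break. C6-C3 and C4-C9 rise to double bonds, C3-C4 drops to a single bond, and C5-C2 becomes a triple bond. The step drawn here, read from left to right, is a retro-Diels-Alder loss of an alkyne from a 7-oxanorbornadiene to a furan.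

The forecaster reasoned that trading two sigma bonds for two pi bonds would be costly. It reasoned that the furan ring and the conjugation of the new alkyne should pay back only part of that cost. From the structures one would expect a step that is uphill in electronic energy. The forecaster expected the barrier to stand above the reaction energy, and it expected the methoxyphenyl ring to ease the climb through conjugation with the forming triple bond.

For the numbers that come next, unless something else is named, an energy here is an electronic energy at ωB97M-V/def2-TZVP on geometries from B3LYP-D3(BJ)/def2-SVP in the gas phase, and a barrier is counted from the reactant at its lowest located minimum. The calculation finds a barrier in electronic energy above the reactant at its lowest located minimum at ωB97M-V/def2-TZVP//B3LYP-D3(BJ)/def2-SVP in the gas phase that comes to 40.5 kcal/mol. On the height of this climb, the blind forecast of 28.0 kcal/mol for the barrier in electronic energy above the reactant at its lowest located minimum at ωB97M-V/def2-TZVP//B3LYP-D3(BJ)/def2-SVP in the gas phase was 12.5 kcal/mol too low.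

The path's own first minimum offers a second zero, which gives a barrier in electronic energy above the minimum at the reactant end of the path at ωB97M-V/def2-TZVP//B3LYP-D3(BJ)/def2-SVP in the gas phase that comes to 40.5 kcal/mol.

The next thing to vary is the level of theory. On the geometries optimised at B3LYP-D3(BJ)/def2-SVP, the saddle point's and those of the minima on both sides, the barrier in electronic energy above the reactant at its lowest located minimum in the gas phase comes to 33.4 kcal/mol at B3LYP-D3(BJ)/def2-SVP, 39.0 kcal/mol at PBE0-D3(BJ)/def2-SVP, 38.2 kcal/mol at PBE0-D3(BJ)/def2-TZVP and 40.5 kcal/mol at ωB97M-V/def2-TZVP. Set against the geometry's own level, in electronic energy in the gas phase, the change from B3LYP-D3(BJ)/def2-SVP to PBE0-D3(BJ)/def2-SVP//B3LYP-D3(BJ)/def2-SVP raises the barrier, counted from the reactant at its lowest located minimum, by 5.7 kcal/mol. Likewise, in electronic energy in the gas phase, the change from B3LYP-D3(BJ)/def2-SVP to PBE0-D3(BJ)/def2-TZVP//B3LYP-D3(BJ)/def2-SVP raises the barrier, counted from the reactant at its lowest located minimum, by 4.8 kcal/mol.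

The step closes with a 13.4 kcal/mol reaction energy in electronic energy between the minima at the two ends of the path at ωB97M-V/def2-TZVP//B3LYP-D3(BJ)/def2-SVP in the gas phase. The geometry's own level gives a 7.9 kcal/mol reaction energy in electronic energy between the minima at the two ends of the path at B3LYP-D3(BJ)/def2-SVP in the gas phase. Separation brings an 18.0 kcal/mol reaction energy in electronic energy between the separate, relaxed molecules of the two sides at ωB97M-V/def2-TZVP//B3LYP-D3(BJ)/def2-SVP in the gas phase. The blind forecast of 12.0 kcal/mol for the reaction energy in electronic energy between the separate, relaxed molecules of the two sides at ωB97M-V/def2-TZVP//B3LYP-D3(BJ)/def2-SVP in the gas phase was 6.0 kcal/mol too low.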